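In `C[C:6]1=[CH:9][CH:3]=[CH:8][C@:4]1(C)[CH:5]=O>>C[C:6]1=[C:4](C)[C@@H:8]([CH:5]=O)[CH:3]=[CH:9]1`, the ring carbon C4 carries a methyl group and an aldehyde group, whose carbonyl carbon is C5. The step drawn here, read from left to right, is a [1,5]-sigmatropic shift of an acyl group around a cyclopentadiene ring.

The reactant is a five-membered carbon ring made up of C4, C6, C9, C3 and C8. C4 is its one saturated carbon, a quaternary stereocentre, and its ring neighbours are C6 and C8. These two neighbours differ as drawn: C6 bears a second methyl group and no hydrogen, and C8 bears a hydrogen and no methyl group. C9 and C3 each bear one hydrogen. The drawn double bonds join C6 to C9 and C3 to C8, and the two are conjugated through the single bond C3-C9. Neither structure carries a formal charge, and reactant and product are isomers.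

Between the two structures, C5-C4 breaks and C5-C8 forms, and the aldehyde group passes from C4 to its ring neighbour C8. C4-C6 rises to a double bond and C3-C9 rises to a double bond. C8-C3 drops to a single bond and C9-C6 drops to a single bond. All five ring atoms take part in these changes, and the ring bond joining C4 and C8 is drawn single on both sides. C5 keeps its hydrogen and its carbonyl oxygen, and the methyl groups stay on C4 and C6. In the product, C8 is the new saturated ring carbon and stereocentre, bearing the aldehyde group and a hydrogen, and the new double bond between C4 and C6 carries a methyl group at each end.

On geometries from B3LYP-D3(BJ)/def2-SVP throughout: electronic energies in the gas phase, with barriers from the reactant at its lowest located minimum. +1.6 kcal/mol: by so much this step's barrier moves from M06-2X/def2-TZVP, 14.0 kcal/mol, to ωB97M-V/def2-TZVP, 15.6 kcal/mol. In its class, 60 steps computed alike, the same change comes to +1.5 kcal/mol in the median and to between +1.1 kcal/mol and +1.9 kcal/mol in eight of ten: this step lies inside that span. Add the class's median to a barrier at M06-2X/def2-TZVP: in eight of ten or more of these steps the sum lay within 0.4 kcal/mol of the barrier at ωB97M-V/def2-TZVP; on a next step of the class allow for as much. Held against this step: the sum, 15.5 kcal/mol, lies 0.1 kcal/mol from the barrier at ωB97M-V/def2-TZVP, 15.6 kcal/mol: inside the allowance.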